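`C[C:4](=O)[C@:9]1(C)[CH:8]=[CH:6][C:7](c2ccccn2)=[CH:1]1>>C[C:4](=O)[C@H:8]1[C:9](C)=[CH:1][C:7](c2ccccn2)=[CH:6]1`

`C[C:4](=O)[C@@:9]1(C)[CH:8]=[CH:6][C:7](c2ccc(C#N)cc2)=[CH:1]1>>C[C:4](=O)[C@@H:8]1[C:9](C)=[CH:1][C:7](c2ccc(C#N)cc2)=[CH:6]1`

Read from left to right, both reactions drawn here are of one class: each is a [1,5]-sigmatropic shift of an acyl group around a cyclopentadiene ring.

Same in both: the core is a cyclopentadiene, a five-membered carbon ring with two ring double bonds. Going round it, the atoms are C9, C8, C6, C7, C1, and back to C9. In the reactants C9 is the saturated ring carbon; it carries a methyl group and an acetyl group, whose carbonyl carbon is C4. The double bonds are C8-C6 and C7-C1, and C8, C6 and C1 each carry one hydrogen.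

The bond change is the same for both members: C4-C8 forms and C4-C9 breaks. The acetyl group stays whole. In the ring, C9-C1 rises to a double bond and C6-C7 rises to a double bond, while C8-C6 drops to a single bond and C7-C1 drops to a single bond.

The one difference is the group on C7. The 2-pyridyl member has a pyridine ring there, joined through the carbon next to the ring nitrogen. The 4-cyanophenyl member has a benzene ring there, with a cyano group on the ring carbon opposite the point of attachment. The ring neighbours of C7 are C6 and C1, so the group stands two ring bonds from C8 and two from C9.

In each product C8 is the saturated ring carbon, holding the acetyl group and its hydrogen, and C9 is a doubly bonded ring carbon that keeps its methyl group. Each product is an isomer of its reactant, again a cyclopentadiene.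

Either member's barrier starts from the reactant at its lowest located minimum; which barrier is the lower is said only for gaps over 1.0 kcal/mol; no structure is optimised anew in the solvent model: the geometries are the gas-phase ones; the kind of energy and the level stay the same throughout: electronic energy, at B3LYP-D3(BJ)/def2-SVP.

In the gas phase, the 2-pyridyl member has a barrier of 26.9 kcal/mol and the 4-cyanophenyl member one of 25.7 kcal/mol; between the two lies a gap of 1.2 kcal/mol, the 4-cyanophenyl member being the lower.

In a conductor-like polarizable continuum model of toluene one finds a barrier of 26.0 kcal/mol for the 2-pyridyl member and of 25.2 kcal/mol for the 4-cyanophenyl member; with 0.8 kcal/mol between the two, the barriers are too close to call.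

The change from the gas phase to the conductor-like model of toluene moves the 2-pyridyl member's barrier by -0.9 kcal/mol and the 4-cyanophenyl member's by -0.5 kcal/mol; the gap between the two, counted as the 4-cyanophenyl member's barrier less the 2-pyridyl member's, changes from -1.2 kcal/mol to -0.8 kcal/mol, by 0.4 kcal/mol.

Over 119 counted pairs, made of 98 reactions of this class, a barrier's move has a median size of 0.2 kcal/mol, a gap's move one of 0.1 kcal/mol, and eight of ten gaps move by no more than 0.3 kcal/mol; taken over the 33 pairs whose gap is called in the gas phase: the same order in the conductor-like model of toluene in 29, the other order in none, too close to call in 4; this pair is among those counted.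

If a further pair of this class is in question, the gap in the gas phase carries over to the conductor-like model of toluene as it is, within 0.3 kcal/mol in eight cases of ten; the barriers themselves move at least twice as far: 0.2 kcal/mol in the median against 0.1 kcal/mol; what is counted is what the change of medium does to a pair's gap, not the error of the continuum model.

For this pair the gap's move is 0.4 kcal/mol: beyond the 0.3 kcal/mol that covers eight cases of ten; the pair's order, called in the gas phase, comes too close to call in the conductor-like model of toluene.

How often such an estimate holds was counted on some computed cases of the class; for further cases it may hold less often.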